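The 4-fluorophenyl member: `[BH3-:1][NH3+:6].COC[C:8](c1ccc(F)cc1)=[O:2]>>[BH2:1][NH2:6].COC[C@@H:8](c1ccc(F)cc1)[OH:2]`

The 3,5-difluorophenyl member: `[BH3-:1][NH3+:6].COC[C:8](c1cc(F)cc(F)c1)=[O:2]>>[BH2:1][NH2:6].COC[C@H:8](c1cc(F)cc(F)c1)[OH:2]`

Taken from left to right as drawn, each of the two reactions is a transfer of two hydrogens from an amine borane to a carbonyl group.

The same amine borane, `[BH3-][NH3+]`, stands on the left-hand side of both reactions, and the same boron-nitrogen compound, `BN`, stands on the right-hand side. Beside the amine borane, the 4-fluorophenyl member has the ketone `COC[C:8](=[O:2])c1ccc(F)cc1` and the 3,5-difluorophenyl member has the ketone `COC[C:8](=[O:2])c1cc(F)cc(F)c1`. Each ketone carries a methoxymethyl group and an aryl ring on its carbonyl carbon, C8, and O2 is its carbonyl oxygen. In place of the ketone, the right-hand side has an alcohol: `COC[C@H](O)c1ccc(F)cc1` in the 4-fluorophenyl member and `COC[C@@H](O)c1cc(F)cc(F)c1` in the 3,5-difluorophenyl member.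

The bond changes are the same in both reactions. On the left-hand side, H6 is bonded to N6 and H1 to B1. Two bonds break, H6-N6 and B1-H1. Two bonds form, H6-O2 and H1-C8. C8-O2 drops to a single bond.

The one group that differs is the aryl ring on C8: 4-fluorophenyl in the first member, 3,5-difluorophenyl in the second. On both sides, a ring carbon is bonded directly to C8, an atom whose bonds change. The fluorines stand further off on the ring: one, three ring bonds from that carbon, in the 4-fluorophenyl member; two, each two ring bonds from it, in the 3,5-difluorophenyl member.

The structures of reactants and products were optimised once, in the gas phase, and both media use them; the four reaction energies are electronic energies, computed at B3LYP-D3(BJ)/def2-SVP; which member has the lower, that is the more negative, reaction energy is said only for differences above 1.0 kcal/mol; both reaction energies are defined alike: the difference between the separate, relaxed molecules of the two sides, with the left-hand side subtracted.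

For the reaction energy in the gas phase the calculation returns -17.6 kcal/mol for the 4-fluorophenyl member and -19.7 kcal/mol for the 3,5-difluorophenyl member; the 3,5-difluorophenyl member's reaction energy is the lower of the two, by 2.1 kcal/mol.

In a conductor-like polarizable continuum model of toluene the 4-fluorophenyl member shows a reaction energy of -11.9 kcal/mol, the 3,5-difluorophenyl member one of -14.0 kcal/mol; the 3,5-difluorophenyl member's reaction energy is the lower of the two, by 2.1 kcal/mol.

Run the 3,5-difluorophenyl member's reaction forwards and the 4-fluorophenyl member's backwards, on paper: the energy of that exchange is the 3,5-difluorophenyl member's reaction energy less the 4-fluorophenyl member's.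

The step from the gas phase to the conductor-like model of toluene changes the reaction energy of the 4-fluorophenyl member by +5.7 kcal/mol and that of the 3,5-difluorophenyl member by +5.7 kcal/mol: the difference stays at -2.1 kcal/mol, the same to the tenth.

From 255 reactions of this class 275 pairs were formed and counted: signs aside, the median is 5.8 kcal/mol for a reaction energy's shift and 0.4 kcal/mol for a difference's change, and 0.7 kcal/mol bounds the change in eight pairs out of ten; for the 200 pairs that can be ranked in the gas phase, the ranking in the conductor-like model of toluene is the same in 192, reversed in none and too close to call in 8; this pair was itself counted for the class.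

On a further pair from this class, carry the difference in the gas phase over unchanged; eight times out of ten the difference in the conductor-like model of toluene lies within 0.7 kcal/mol of that; of the 200 ranked pairs the ranking survives in 192; for a single reaction energy the median shift is 5.8 kcal/mol: at least twice a difference's 0.4 kcal/mol; whether the continuum model is right in itself, these counts do not say.

In this pair the difference is the same to the tenth at both settings, within the rule's 0.7 kcal/mol; the 3,5-difluorophenyl member stays the lower member, in the gas phase and in the conductor-like model of toluene.

How often such an estimate holds was counted on some computed cases of the class; for further cases it may hold less often.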